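Let us stand at the board with `[H]/N=[CH:9]\[N:2](/[CH:6]=[O+]/[H])[CH-:3]C` on the left and `[H]/N=[CH:9]\[CH:6](O)/[N:2]=[CH:3]\C` on the right, and begin where the forecaster began. The forecaster pictured the step as a shift of the formimidoyl group from the central nitrogen to the neighbouring carbon. The forecaster reasoned that the carbon bearing the protonated oxygen would behave like a cation, and that the nitrogen lone pair would quench it only in part. It reasoned that the carbanion next to the methyl group would be poorly stabilised. Both charges should then push the migration along. The forecaster pictured the electron pair of the breaking bond travelling with the migrating carbon into the empty orbital of the cationic carbon, while the carbanion lone pair was thought to fold into a new imine. The forecaster argued that cancelling the two charges would release a great deal of energy, so the bridged transition state should look like the reactant. The breaking bond was expected to be stretched only slightly, and the forming contact was expected to be still long. The forecaster thought the imine on the migrating carbon would help by interacting with both termini, and that the reactant would already keep the migrating carbon close to its target. The forecaster concluded that the reorganisation would be cheap, and it expected a small barrier.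

Now we read the drawing ourselves. C9 carries the imine nitrogen and is attached to N2 on the left. On the right it is attached to C6, which now bears a hydroxyl group. So C6-C9 forms and C9-N2 breaks. C3-N2 rises to a double bond, the bond from C6 to the oxygen drops to a single bond, and the formal charges on C3 and on the oxygen are gone.

What does the saddle point look like? We start with the new bond, for which the optimised structure has a C6-C9 distance of 1.85 Å at the transition state, on the way to a C6-C9 distance of 1.53 Å at the product end of the path. On that contact, the blind forecast of 2.10 Å for C6-C9 at the transition state is 0.25 Å longer than the calculated value. We turn to the bond that is given up. It starts from a C9-N2 distance of 1.46 Å at the reactant end of the path, and at the saddle point we find a C9-N2 distance of 1.58 Å at the transition state. The forecast of 1.65 Å for C9-N2 is 0.07 Å longer than the calculated value and counts as a hit. The motion across the top has a single imaginary frequency of 439i cm-1, and of the stretching of the two forming and breaking bonds in the imaginary mode, C6-C9 makes up 52%.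

How far have the bonds come electronically? A word on the bookkeeping: the bond orders are of Wiberg's kind, in the IAO basis and the charges are IAO charges, at B3LYP-D3(BJ)/def2-SVP. In these terms C6-C9 has made 46% of its change in bond order at the transition state, and C9-N2 has made 27% of its change in bond order. The third bond appears as C3-N2 with a bond order of 1.51. For the pair that forms and breaks, the two forming and breaking bonds have made 37% of their change in bond order on average. As to where the saddle point sits along the path, the blind forecast that the transition state would be early holds: the transition state is early.

The energies remain. Our convention: what follows is electronic energy at ωB97M-V/def2-TZVP on geometries from B3LYP-D3(BJ)/def2-SVP in the gas phase wherever nothing else is named, with each barrier counted from the minimum at the reactant end of the path. Between the two ends the calculation gives a reaction energy of -44.6 kcal/mol in electronic energy between the minima at the two ends of the path at ωB97M-V/def2-TZVP//B3LYP-D3(BJ)/def2-SVP in the gas phase. The climb to the bridged structure comes out as a barrier in electronic energy above the minimum at the reactant end of the path at ωB97M-V/def2-TZVP//B3LYP-D3(BJ)/def2-SVP in the gas phase that comes to 20.2 kcal/mol. For the height, then, the blind forecast of 7.0 kcal/mol for the barrier in electronic energy above the minimum at the reactant end of the path at ωB97M-V/def2-TZVP//B3LYP-D3(BJ)/def2-SVP in the gas phase lies 13.2 kcal/mol under the calculated value.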